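Let us put the two partners on the board. The alkene `C/[CH:4]=[CH:3]/Cl` has a chlorine on C3 and a methyl group on C4. The peroxy acid `N#Cc1cccc([C:6](=[O:7])[O:5][OH:1])c1` has H1 on O1, O1 on O5, and O5 on the carbonyl carbon C6, which also carries O7. The whole step is drawn as `C/[CH:4]=[CH:3]/Cl.N#Cc1cccc([C:6](=[O:7])[O:5][OH:1])c1>>C[C@@H:4]1[C@@H:3](Cl)[O:1]1.N#Cc1cccc([C:6]([OH:7])=[O:5])c1`. As drawn, C4-O1, C3-O1 and H1-O7 form, while O1-H1 and O1-O5 break.

The one change is the group on C6: 3-cyanophenyl in the first member, 4-chlorophenyl in the second, whose peroxy acid we write as `Clc1ccc([C:6](=[O:7])[O:5][OH:1])cc1`. C6 links the ring to O5 and O7. The cyano group and the chlorine stand out on the ring, away from every bond that forms or breaks.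

The forecaster reasoned that groups pulling electron density off the carbonyl and the peroxide should lower the barrier. It reasoned that the cyano group would pull harder than the chlorine. The forecaster thought the chlorine would partly cancel its own pull by giving density back to the ring. The forecaster reasoned that a ring one carbon removed from the reacting oxygens should damp the effect. The forecaster expected the 3-cyanophenyl member to have the lower barrier by a definite but damped gap.

Energies are given in electronic energy at ωB97M-V/def2-TZVP//B3LYP-D3(BJ)/def2-SVP in the gas phase and a barrier is counted from the separated molecules, unless something else is named. Now the direction of the effect: the blind forecast that the 3-cyanophenyl member would have the lower barrier holds: the barrier in electronic energy above the separated molecules at ωB97M-V/def2-TZVP//B3LYP-D3(BJ)/def2-SVP in the gas phase for the 4-chlorophenyl member, 24.5 kcal/mol, is higher than that for the 3-cyanophenyl member, 23.1 kcal/mol. The blind forecast of 1.5 kcal/mol for the gap by which the 3-cyanophenyl member would lie below the other, both barriers taken in electronic energy above the separated molecules at ωB97M-V/def2-TZVP//B3LYP-D3(BJ)/def2-SVP in the gas phase, came out 0.1 kcal/mol too large, which counts as a hit. Set side by side, the barrier in electronic energy above the separated molecules at ωB97M-V/def2-TZVP//B3LYP-D3(BJ)/def2-SVP in the gas phase of the 3-cyanophenyl member lies 1.4 kcal/mol below that of the 4-chlorophenyl member.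

Next we look at each transition state. Bond orders are Wiberg bond orders in the IAO basis, at B3LYP-D3(BJ)/def2-SVP. O7 sits on C6 and receives H1, and we begin with the two bonds to H1. In the calculation, O1-H1 at the transition state of the 3-cyanophenyl member, 1.01 Å, is shorter than H1-O7, 1.64 Å, and O1-H1 at the transition state of the 4-chlorophenyl member, 1.02 Å, is shorter than H1-O7, 1.62 Å.

Then we turn to the two bonds from O1 to the alkene carbons. The optimised structures have it this way: C3-O1 at the transition state of the 3-cyanophenyl member, 2.19 Å, is longer than C4-O1, 1.97 Å, and C3-O1 at the transition state of the 4-chlorophenyl member, 2.18 Å, is longer than C4-O1, 1.96 Å.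

Across the pair, the two members are about the same in the C4-O1 distance, the C3-O1 distance, the H1-O7 distance, the O1-H1 distance, the O1-O5 distance, the share of its change in bond order that C4-O1 has made, the share of its change in bond order that C3-O1 has made, the share of its change in bond order that H1-O7 has made, the share of its change in bond order that O1-H1 has made and the share of its change in bond order that O1-O5 has made, all at the transition state.

How far has each bond come within a member? Take the 3-cyanophenyl member: at the transition state of the 3-cyanophenyl member, O1-O5 is further along than C3-O1, and at the transition state of the 3-cyanophenyl member, C3-O1 is further along than O1-H1. Its proton transfer appears here too: at the transition state of the 3-cyanophenyl member, H1-O7 is less advanced than C4-O1. We write the same three for the 4-chlorophenyl member: at the transition state of the 4-chlorophenyl member, C3-O1 is less advanced than O1-O5, and at the transition state of the 4-chlorophenyl member, C3-O1 is further along than O1-H1. On its proton transfer, C4-O1 is further along than H1-O7 at the transition state of the 4-chlorophenyl member. The transition state is early in both members.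

We finish at the far end of the step, where the reaction energy in electronic energy between the separate, relaxed molecules of the two sides at ωB97M-V/def2-TZVP//B3LYP-D3(BJ)/def2-SVP in the gas phase for the 4-chlorophenyl member, -52.6 kcal/mol, and that for the 3-cyanophenyl member, -53.2 kcal/mol, are about the same. For comparison, the barrier in electronic energy above the separated molecules at B3LYP-D3(BJ)/def2-SVP in the gas phase for the 4-chlorophenyl member, 12.9 kcal/mol, is higher than that for the 3-cyanophenyl member, 11.5 kcal/mol.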